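Take this step, exactly as drawn: `C/[C:2](O)=[C:7](O)\[C:9](N)=[C:8](/C)O>>C[C:2]1(O)[C:7](O)=[C:9](N)[C:8]1(C)O`. What comes to a forecaster's mind on seeing these two structures? The forecaster reasoned that the two ends of a diene would meet in a four-electron electrocyclic closure.

You can check the drawing for yourself. C2 carries a methyl group and a hydroxyl group, and C8 carries the same pair. C7 bears a hydroxyl group and C9 an amino group. In the drawn product C2-C8 is a new bond, so a four-membered ring closes through C2, C7, C9 and C8. C7-C9 rises to a double bond, while C7-C2 and C9-C8 each drop to a single bond.

How high should the climb be? The forecaster argued that joining two such loaded carbons in a small ring would make the closure uphill. It reasoned, mistakenly, that the lone pairs of the hydroxyl group on C7 and the amino group on C9 would ease the ring opening in reverse; that effect belongs to donors on the ring's saturated carbons, here the hydroxyl groups on C2 and C8. The forecaster inferred that the forward barrier would be that reverse barrier plus the uphill energy of the step.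

How long should the new bond be at the top? The forecaster expected a separation a bit longer than in an unsubstituted case because the oxygenated ends would resist close approach. And the look of the saddle point? The forecaster reasoned that an uphill step should resemble its product at the top, and it expected a late transition state.

Now turn to the calculation. What follows is electronic energy at ωB97M-V/def2-TZVP on geometries from B3LYP-D3(BJ)/def2-SVP in the gas phase wherever nothing else is named, with each barrier counted from the minimum at the reactant end of the path. The path has a single stage. How high is the climb, then? You are looking at a barrier of 36.1 kcal/mol in electronic energy above the minimum at the reactant end of the path at ωB97M-V/def2-TZVP//B3LYP-D3(BJ)/def2-SVP in the gas phase. The blind forecast of 40.0 kcal/mol for the barrier in electronic energy above the minimum at the reactant end of the path at ωB97M-V/def2-TZVP//B3LYP-D3(BJ)/def2-SVP in the gas phase was 3.9 kcal/mol too high. The step as a whole comes with a reaction energy in electronic energy between the minima at the two ends of the path at ωB97M-V/def2-TZVP//B3LYP-D3(BJ)/def2-SVP in the gas phase that comes to 8.6 kcal/mol.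

What about the new bond? The optimised structure has C2-C8 measuring 2.20 Å at the transition state. The forecast of 2.15 Å for C2-C8 was 0.05 Å too short, which counts as a hit. For scale, the ring ends with C2-C8 measuring 1.61 Å at the product end of the path.

How far has the electron density moved by the top of the climb? By bond order is meant the Wiberg bond order in the IAO basis, by charge the IAO charge, at B3LYP-D3(BJ)/def2-SVP. Take the two ends of the chain. The calculation sets a charge of 0.10 e on C2 at the reactant end of the path beside a charge of 0.13 e on C2 at the transition state. For the other end, you read a charge of 0.23 e on C8 at the reactant end of the path beside a charge of 0.20 e on C8 at the transition state.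

Now the bonds. The new ring bond shows a C2-C8 bond order of 0.41, and C2-C8 has made 45% of its change in bond order. Along the chain you find a C7-C2 bond order of 1.23, a C7-C9 bond order of 1.44 and a C9-C8 bond order of 1.21. Where does that put the step along its path? The blind forecast that the transition state would be late does not hold: the saddle point is central.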